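`[CH:5]#[N+:2][CH2-:4].C[C:6]#[C:8]c1ccoc1>>C[C:6]1=[C:8](c2ccoc2)[CH:5]=[N:2][CH2:4]1`

`c1ccc([C:5]#[N+:2][CH2-:4])cc1.C[C:6]#[C:8]c1ccoc1>>C[C:6]1=[C:8](c2ccoc2)[C:5](c2ccccc2)=[N:2][CH2:4]1`

The two reactions drawn here belong to one class: read from left to right, each is a 1,3-dipolar cycloaddition of a nitrile ylide to an alkyne.

One position separates the two structures: C5 of the nitrile ylide carries a hydrogen atom in the hydrogen member and a phenyl group, attached through one of its ring carbons, in the phenyl member. No other group differs between the drawings. The ylide is a chain of three heavy atoms: C5, N2 and C4. C5 is joined to N2 by a triple bond, N2 bears the formal positive charge, and C4 is a methylene end with the formal negative charge. The alkyne is the same molecule in both members: its triple bond joins C6, which carries a methyl group, to C8, which carries a furan ring, attached through a ring carbon that is not bonded to the ring oxygen. In both members two bonds form, C5-C8 and C4-C6, and no bond is drawn as breaking. C8-C6 drops to a double bond. The changed group sits directly on C5, an atom that gains a bond.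

Each product is neutral and holds a five-membered ring with one nitrogen atom. That ring runs from C4 through N2, C5, C8 and C6 back to C4, with a double bond joining N2 to C5. The methyl group remains on C6, the furan ring on C8, and C5 bears the hydrogen atom or the phenyl group.

The numbers compared are electronic energies at B3LYP-D3(BJ)/def2-SVP; the zero of both barriers is the separated molecules; no structure is optimised anew in the solvent model: the geometries are the gas-phase ones; gaps of 1.0 kcal/mol or less are left uncalled.

In the gas phase, the hydrogen member has a barrier of 10.2 kcal/mol and the phenyl member one of 7.1 kcal/mol: the two lie 3.1 kcal/mol apart, and the phenyl member has the lower barrier.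

In a conductor-like polarizable continuum model of acetonitrile one finds a barrier of 12.1 kcal/mol for the hydrogen member and of 9.1 kcal/mol for the phenyl member; between the two lies a gap of 3.0 kcal/mol, the phenyl member being the lower.

Going from the gas phase to the conductor-like model of acetonitrile, the barrier of the hydrogen member moves by +1.9 kcal/mol, that of the phenyl member by +2.0 kcal/mol; the phenyl member's barrier less the hydrogen member's makes a gap of -3.1 kcal/mol before the change and of -3.0 kcal/mol after, a move of 0.1 kcal/mol.

Across 136 counted pairs of 153 reactions in this class, the median size of a barrier's move is 1.8 kcal/mol, that of a gap's move 0.5 kcal/mol; 0.9 kcal/mol or less holds for eight of ten gaps; 99 of the pairs have a gap that is called in the gas phase: in the conductor-like model of acetonitrile the order is kept in 89 of these, turned round in none and too close to call in 10; this pair is among those counted.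

If a further pair of this class is in question, the gap in the conductor-like model of acetonitrile is usually found within 0.9 kcal/mol of the gap in the gas phase; a barrier by itself moves by 1.8 kcal/mol in the median, at least twice as far as a gap (0.5 kcal/mol); these numbers leave aside how near the continuum model comes to the truth.

This pair's gap moves by 0.1 kcal/mol, within the 0.9 kcal/mol that eight of ten keep; and the order stands: the lower barrier is the phenyl member's in the gas phase and in the conductor-like model of acetonitrile.

How often such an estimate holds was counted on some computed cases of the class; for further cases it may hold less often.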